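Two bonds have to be made in `[CH2:1]=[NH+:7][CH2-:9].C[C:2]#[C:5]C1OCCO1>>C[C:2]1=[C:5](C2OCCO2)[CH2:9][NH:7][CH2:1]1`: C1-C2 and C9-C5. Nothing has to be broken outright. As drawn, C1-N7 drops to a single bond and C2-C5 drops to a double bond. C2 carries the methyl group and C5 carries the dioxolane ring. The product ring holds five atoms, C1, C2, C5, C9 and N7, and N7 keeps one hydrogen. In `[CH2:1]=[NH+:7][CH2-:9]`, N7 bears a formal plus charge and C9 a formal minus charge; the product carries neither.

The step drawn here, read from left to right, is a 1,3-dipolar cycloaddition of an azomethine ylide to an alkyne.

How high is the saddle point that leads to this ring? What does its height mean, given that one saddle point can be quoted in several kinds of energy? How far does each kind move the number, and where does the step end?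

A height needs a convention: unless something else is named, an energy here is an electronic energy at ωB97M-V/def2-TZVP on geometries from B3LYP-D3(BJ)/def2-SVP in the gas phase and a barrier is counted from the complex of the two partners. The calculation finds a 10.0 kcal/mol barrier at ωB97M-V/def2-TZVP//B3LYP-D3(BJ)/def2-SVP in the gas phase, in electronic energy, above the complex of the two partners.

Zero-point energy is the first term to enter. With it, the saddle point shows a 10.4 kcal/mol barrier at ωB97M-V/def2-TZVP//B3LYP-D3(BJ)/def2-SVP in the gas phase, in electronic energy with zero-point energy, above the complex of the two partners.

The next quantity of activation is the heat taken up at constant pressure in passing from the minimum to the saddle point, with zero-point and thermal energy included. That quantity comes out as a 9.5 kcal/mol barrier at ωB97M-V/def2-TZVP//B3LYP-D3(BJ)/def2-SVP in the gas phase, in enthalpy, above the complex of the two partners. Going from electronic energy to enthalpy at B3LYP-D3(BJ)/def2-SVP in the gas phase moves the barrier, counted from the complex of the two partners, by 0.5 kcal/mol: the two values count as about the same.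

The harmonic treatment of free energy comes next, and the computed saddle point shows a 12.5 kcal/mol barrier at ωB97M-V/def2-TZVP//B3LYP-D3(BJ)/def2-SVP in the gas phase, in free energy (harmonic, 1 atm), above the complex of the two partners. Going from electronic energy to free energy (harmonic, 1 atm) at B3LYP-D3(BJ)/def2-SVP in the gas phase raises the barrier, counted from the complex of the two partners, by 2.5 kcal/mol.

The low modes are the next choice, and their treatment leaves the step with an 11.7 kcal/mol barrier at ωB97M-V/def2-TZVP//B3LYP-D3(BJ)/def2-SVP in the gas phase, in free energy (low modes after Grimme, 1 atm), above the complex of the two partners.

The standard state is the remaining choice, and both treatments can be taken to the other one. The harmonic treatment then shows a 12.5 kcal/mol barrier at ωB97M-V/def2-TZVP//B3LYP-D3(BJ)/def2-SVP in the gas phase, in free energy (harmonic, 1 M), above the complex of the two partners. The low-mode treatment shows an 11.7 kcal/mol barrier at ωB97M-V/def2-TZVP//B3LYP-D3(BJ)/def2-SVP in the gas phase, in free energy (low modes after Grimme, 1 M), above the complex of the two partners.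

That leaves the end of the path. The step has a -71.8 kcal/mol reaction energy at B3LYP-D3(BJ)/def2-SVP in the gas phase, in electronic energy, between the minima at the two ends of the path. The calculation gives a -78.8 kcal/mol reaction energy at ωB97M-V/def2-TZVP//B3LYP-D3(BJ)/def2-SVP in the gas phase, in electronic energy, between the minima at the two ends of the path.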